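Start with the substituents in `FC(F)(F)[C:6]#[N+:8][O-:7].CC(=O)/[CH:4]=[CH:1]/Cl>>CC(=O)[C@H:4]1[O:7][N:8]=[C:6](C(F)(F)F)[C@@H:1]1Cl`. A trifluoromethyl group sits on C6, the carbon of the nitrile oxide, and that carbon is tied by a triple bond to N8, which carries a formal plus charge, with O7 next to it carrying a formal minus. So this partner offers a row of three atoms, C6, N8 and O7, with a carbon at one end and an oxygen at the other.

The other partner is a short chain: a methyl ketone whose carbonyl carbon is attached to C4, a double bond from C4 to C1, and a chlorine on C1. C4 bears the acetyl group and one hydrogen, and C1 bears the chlorine and one hydrogen. The double bond is drawn trans.

Which end of the three-atom row goes to which alkene carbon? The product answers that as drawn: C6 is bonded to C1, the carbon with the chlorine, and O7 is bonded to C4, the carbon with the acetyl group. The product is a ring of five atoms: C4, O7, N8, C6 and C1. The formal charges on N8 and O7 are gone in it. C4 and C1 are drawn as stereocentres there, and the acetyl group, the chlorine and the trifluoromethyl group all stay on the carbons that carried them.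

Energies are electronic, at B3LYP-D3(BJ)/def2-SVP; the barrier is counted from the complex of the two partners; each number in a solvent rests on single points at the gas-phase geometries and is set against the gas phase; 0.5 kcal/mol or less counts as about the same. For closing this ring the calculation finds a barrier of 14.1 kcal/mol in the gas phase. At the saddle point in question the acetyl carbonyl group is s-cis to the reacting C1-C4 double bond, and the saddle's ring of five atoms is made up of C6, N8, O7, C4 and C1. The conductor-like model lowers the barrier by 0.3 kcal/mol in acetonitrile and lowers it by 0.2 kcal/mol in toluene: both count as about the same as in the gas phase. SMD lowers the barrier by 0.2 kcal/mol in acetonitrile and raises it by 0.2 kcal/mol in toluene: both count as about the same as in the gas phase. Which of the two continuum models is used, the conductor-like one or SMD, moves the barrier by no more than 0.5 kcal/mol for either solvent. The charges are IAO charges. The labelled atoms are C6, N8 and O7 of the nitrile oxide and C4 and C1 of the alkene, and at them C6-C1 and O7-C4 form, C6-N8 drops to a double bond, C1-C4 drops to a single bond, and O7-N8 is drawn single on both sides. Signs aside, the labelled atoms bear 0.20 e less charge at the transition state than at the reactant end of the path. Of every 100 steps computed alike whose labelled atoms bear over 0.10 e less charge, signs aside, at the transition state, acetonitrile in the conductor-like model lowers the barrier in 31, leaves it about the same in 35 and raises it in 34: this step is one of the 35 with about the same barrier; in SMD acetonitrile leaves this step's barrier about the same.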